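Two bonds form in `Clc1ccc([C:3]#[N+:4][S-:5])cc1.C/[CH:6]=[CH:8]\C=O>>C[C@@H:6]1[S:5][N:4]=[C:3](c2ccc(Cl)cc2)[C@@H:8]1C=O`: C3-C8 and S5-C6. Nothing is drawn as breaking outright. C8-C6 drops to a single bond, and C3-N4 is drawn as a triple bond on the left and as a double bond on the right.

The first partner holds the chain C3, N4, S5, with a formal positive charge on N4 and a formal negative charge on S5, and C3 carries a benzene ring with chlorine at the para position. The second partner holds the double bond between C6 and C8; C6 carries a methyl group and C8 an aldehyde group. Both substituents stay on their carbons in the product. There, N4 is bonded to S5 and to C3, S5 to C6, and C3 to C8. The product is drawn with a five-membered ring and without formal charges.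

The step drawn here, read from left to right, is a 1,3-dipolar cycloaddition of a nitrile sulfide to an alkene.

On the left of the arrow C3 and C8 stand in different molecules, as do S5 and C6. The four atoms to watch are C3, C8, S5 and C6. Unless something else is named, an energy here is an electronic energy at B3LYP-D3(BJ)/def2-SVP in the gas phase, and a barrier is counted from the complex of the two partners. By bond order is meant the Wiberg bond order in the IAO basis, by charge the IAO charge.

How far apart do C3 and C8, and S5 and C6, stand on the climb? At 26% of the stretch of the path in which the bonds change the electronic energy at B3LYP-D3(BJ)/def2-SVP in the gas phase is 9.8 kcal/mol above the complex of the two partners, with C3-C8 at 2.58 Å (bond order 0.09), S5-C6 at 2.71 Å (0.18).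

Where does the transition state lie? The transition state lies at 45% of the stretch of the path in which the bonds change. Judged by how far the bond changes have come, the transition state is early.

How high is the saddle point? The calculation finds a 12.5 kcal/mol barrier in electronic energy above the complex of the two partners at B3LYP-D3(BJ)/def2-SVP in the gas phase. Beside it stands a 13.9 kcal/mol barrier in electronic energy above the complex of the two partners at ωB97M-V/def2-TZVP//B3LYP-D3(BJ)/def2-SVP in the gas phase.

How many stages does the path have? The path has a single stage.

Do the two new bonds change together or one after the other? S5-C6 reaches half of its change at 55% of the stretch of the path in which the bonds change, and C3-C8 reaches half of its change at 60% of that stretch.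

What do C3-C8 and S5-C6 look like past the saddle point? At 74% of the stretch of the path in which the bonds change the electronic energy at B3LYP-D3(BJ)/def2-SVP in the gas phase is 1.5 kcal/mol above the complex of the two partners, with C3-C8 at 1.95 Å (bond order 0.68), S5-C6 at 2.25 Å (0.72). The point at 74% of that stretch is not the path's end: its energy stands 30.6 kcal/mol above the minimum at the product end of the path. For the step as a whole, the calculation gives a -29.1 kcal/mol reaction energy in electronic energy between the minima at the two ends of the path at B3LYP-D3(BJ)/def2-SVP in the gas phase. With the geometries unchanged, a better level, ωB97M-V/def2-TZVP, gives this step a reaction energy of -40.7 kcal/mol.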